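`O=C1CC[N+:6](=[CH2:5])[N-:2]1.FC(F)(F)[C:3]#[CH:7]>>O=C1CC[N:6]2[CH2:5][C:3](C(F)(F)F)=[CH:7][N:2]12`

`O=C1CC[N+:6](=[CH2:5])[N-:2]1.OC[C:3]#[CH:7]>>O=C1CC[N:6]2[CH2:5][C:3](CO)=[CH:7][N:2]12`

The two reactions drawn here belong to one class: read from left to right, each is a 1,3-dipolar cycloaddition of an azomethine imine to an alkyne.

Both the trifluoromethyl member and the hydroxymethyl member start from the same azomethine imine. This molecule is a five-membered ring of two adjacent nitrogens, two methylene carbons and one carbonyl carbon. Its positive charge is drawn on N6, which carries the exocyclic methylene carbon C5 through a double bond; its negative charge is drawn on N2, which is bonded to N6 and to the carbonyl carbon. The partner in each member is a terminal alkyne, with a hydrogen on C7 and the varied group on C3. Two bonds form in both reactions: C5-C3 and N2-C7. No bond breaks as drawn. C5-N6 drops to a single bond, and C3-C7 drops to a double bond. The formal charges on N2 and N6 disappear. The one group that is changed is the substituent on C3: a trifluoromethyl group in the trifluoromethyl member, a hydroxymethyl group in the hydroxymethyl member. It sits directly on C3, an atom that gains a new bond. Each product is neutral and holds two five-membered rings that share the nitrogen-nitrogen bond. In the new ring, C3-C7 is a double bond, and the varied group stays on C3, next to C5.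

No structure is optimised anew for either level: the geometries are those of B3LYP-D3(BJ)/def2-SVP; the two barriers have the same kind of zero: the separated molecules; which barrier is the lower is said only for gaps over 1.0 kcal/mol; the barriers are given in electronic energy, in the gas phase.

At M06-2X/def2-TZVP, the trifluoromethyl member has a barrier of 4.5 kcal/mol and the hydroxymethyl member one of 10.2 kcal/mol, a gap of 5.7 kcal/mol with the trifluoromethyl member as the lower.

The trifluoromethyl member's barrier stands at 3.7 kcal/mol and the hydroxymethyl member's at 9.2 kcal/mol at ωB97M-V/def2-TZVP, a gap of 5.5 kcal/mol with the trifluoromethyl member as the lower.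

Between M06-2X/def2-TZVP and ωB97M-V/def2-TZVP the two barriers move by -0.8 kcal/mol (the trifluoromethyl member) and -1.0 kcal/mol (the hydroxymethyl member); the hydroxymethyl member's barrier less the trifluoromethyl member's makes a gap of +5.7 kcal/mol before the change and of +5.5 kcal/mol after, a move of 0.2 kcal/mol.

With 158 pairs of 167 reactions of this class counted, a gap moves by 0.2 kcal/mol in the median where a barrier moves by 1.0 kcal/mol (sizes alone), and by 0.3 kcal/mol or less in eight pairs of ten; of the 119 pairs whose gap is called at M06-2X/def2-TZVP, the order at ωB97M-V/def2-TZVP is the same in 119, the reverse in none and too close to call in none; the count takes in this pair too.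

Where a further pair of the class comes in, what the gap is at M06-2X/def2-TZVP serves as the estimate at ωB97M-V/def2-TZVP, and eight of ten stay within 0.3 kcal/mol of that; a single barrier is another matter: its median move, 1.0 kcal/mol, is at least twice the gap's, 0.2 kcal/mol; the 0.3 kcal/mol comes from the spread of the gaps' moves and says nothing of the error of either level.

For this pair the gap's move is 0.2 kcal/mol: within the 0.3 kcal/mol that covers eight cases of ten; the trifluoromethyl member has the lower barrier at M06-2X/def2-TZVP and at ωB97M-V/def2-TZVP alike: the order holds.

How often such an estimate holds was counted on some computed cases of the class; for further cases it may hold less often.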